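As drawn in `c1cc([C:4]#[CH:7])co1.C[BH:6]C>>C[B:6](C)/[CH:7]=[CH:4]/c1ccoc1`, the reaction places a furan ring on C4, the inner carbon of a carbon-carbon triple bond, and a single hydrogen on C7, the outer carbon of that bond. The ring joins C4 through a ring carbon that is separated from the oxygen by one further ring carbon. The furan ring has five atoms, one of them oxygen. The second molecule is dimethylborane: its boron, B6, has three bonds, two to methyl carbons and one to the hydrogen H6. On the carbon side, then, one end of the triple bond bears the ring and the other bears hydrogen; on the boron side, the two methyl groups flank the bond that reacts. Boron attaches to the outer carbon, and the new bond C7-B6 forms. In the same step, B6-H6 breaks and H6 passes to the inner carbon, where C4-H6 forms. The product has a double bond between C7 and C4, with C7 now bearing the dimethylboryl group and C4 bearing the former H6, and with boron and the furan ring on opposite sides of that double bond.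
For this reaction's class there is a card (a summary in numbers, counted over reactions of one class), made from 32 reactions that we computed ourselves; as drawn, each is a hydroboration of an alkyne by a free monomeric borane, boron and hydrogen adding to one side over four centres; all of them pair a terminal alkyne with dimethylborane, or methoxyethyne with catecholborane; of each the card counts the path that forms the new stereogenic double bond in the (E) form. Electronic energies throughout, at ωB97M-V/def2-TZVP//B3LYP-D3(BJ)/def2-SVP in the gas phase; barriers are measured from the separated molecules. Half of the card's barriers lie under 1.6 kcal/mol, half over it; the middle eight tenths reach from 0.0 kcal/mol to 3.4 kcal/mol. For a member left out, the estimate by the others' median lies 1.6 kcal/mol from its calculated barrier on the mean; it comes within two kcal/mol for 84% of the members. For this reaction the estimate, the median of the other members, is 1.6 kcal/mol. The calculation on this reaction itself puts the barrier at 2.8 kcal/mol. This barrier lies inside the span in which eight of ten of the card's barriers lie. The estimate is 1.2 kcal/mol too low; this miss is smaller than the card's mean error, 1.6 kcal/mol. At the saddle point, in eight of ten of the card's reactions C7-B6 measures between 1.74 Å and 1.82 Å; the card's estimate is 1.77 Å, the calculated length 1.77 Å; in eight of ten of the card's reactions C4-H6 measures between 1.85 Å and 1.97 Å; the card's estimate is 1.87 Å, the calculated length 1.87 Å; in eight of ten of the card's reactions B6-H6 measures between 1.23 Å and 1.25 Å; the card's estimate is 1.25 Å, the calculated length 1.24 Å.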